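`C[C:6]#[N+:2][CH-:8][C:3](OC(F)(F)F)=[CH2:7]>>C[C:6]1=[N:2][CH:8]=[C:3](OC(F)(F)F)[CH2:7]1`

`C[Si](C)(C)[C:3](=[CH2:7])[CH-:8][N+:2]#[C:6]C>>C[Si](C)(C)[C:3]1=[CH:8][N:2]=[C:6](C)[CH2:7]1`

As drawn, from left to right, either reaction is a 1,5-electrocyclisation of a C-vinyl nitrile ylide.

Same skeleton in the trifluoromethoxy member and the trimethylsilyl member: an open chain with a methyl group on C6, a triple bond C6-N2, single bonds N2-C8 and C8-C3, and a double bond C3-C7 out to a methylene end. Formal charges as drawn: plus on N2, minus on C8. The same change happens in both. C6-C7 forms and closes the chain into a ring, and no bond breaks as drawn. C3-C7 drops to a single bond, C8-C3 rises to a double bond, and C6-N2 goes from triple to double. The one group that differs is the substituent on C3: trifluoromethoxy, bonded through its oxygen, in one member, and trimethylsilyl, bonded through its silicon, in the other. C3 keeps its neighbours C8 and C7 and forms no new bond to another atom. C7 is one end of the new bond, which puts the group next to a bond-forming atom. Each product is a neutral five-membered ring containing one nitrogen. In it, the methyl group stays on C6, C7 is the ring methylene, and the substituent stays on C3.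

The level and the medium stay the same throughout: B3LYP-D3(BJ)/def2-SVP, in the gas phase; a barrier means, for both members, the height above the reactant at its lowest located minimum; no lower barrier is named where the two lie within 1.0 kcal/mol; one set of geometries, from B3LYP-D3(BJ)/def2-SVP, serves both kinds of energy, and the harmonic frequencies come from there too; the zero-point-corrected energy is the electronic energy plus the zero-point energy of the harmonic vibrations.

In electronic energy, the trifluoromethoxy member has a barrier of 14.0 kcal/mol and the trimethylsilyl member one of 13.4 kcal/mol; with 0.6 kcal/mol between the two, the barriers are too close to call.

In the zero-point-corrected energy one finds a barrier of 13.8 kcal/mol for the trifluoromethoxy member and of 12.7 kcal/mol for the trimethylsilyl member: the trimethylsilyl member has the lower one, by 1.1 kcal/mol.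

The barriers move by -0.2 kcal/mol for the trifluoromethoxy member and by -0.7 kcal/mol for the trimethylsilyl member between electronic energy and the zero-point-corrected energy; the trimethylsilyl member's barrier less the trifluoromethoxy member's makes a gap of -0.6 kcal/mol before the change and of -1.1 kcal/mol after, a move of 0.5 kcal/mol.

Among 112 counted pairs that 98 reactions of the class form, the same change of the kind of energy moves a barrier by 0.4 kcal/mol in the median and a pair's gap by 0.1 kcal/mol, sizes without sign; eight of ten gaps move by 0.3 kcal/mol or less; where the gap is called in electronic energy, in 57 pairs, the order holds in the zero-point-corrected energy in 54, turns in none and is too close to call in 3; the count holds this pair too.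

If a further pair of this class is in question, what the gap is in electronic energy serves as the estimate in the zero-point-corrected energy, and 0.3 kcal/mol is what eight of ten keep within; a single barrier is another matter: its median move, 0.4 kcal/mol, is at least twice the gap's, 0.1 kcal/mol; these numbers are on the change of the kind of energy alone, not on how true the harmonic treatment is.

With 0.5 kcal/mol, the move of this pair's gap lies beyond the 0.3 kcal/mol that eight of ten keep; too close to call in electronic energy, the pair's order is called in the zero-point-corrected energy: the trimethylsilyl member has the lower barrier.

How often such an estimate holds was counted on some computed cases of the class; for further cases it may hold less often.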